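A forecaster was shown the structures, the bonds that change, the level of theory and the medium, while every number of the calculation stayed out of sight. The reaction as drawn is `CC(C)[CH2:6][B-:8]1([N:2](C)[Cl:4])OCCO1>>CC(C)[CH2:6][N:2](C)[B:8]1OCCO1.[Cl-:4]`. The step drawn here, read from left to right, is a shift of carbon from boron to nitrogen with loss of chloride. In the reactant, B8 bears a formal negative charge and four bonds: to C6 of the isobutyl group, to N2 and to two oxygens. Those two oxygens belong to a five-membered ring. N2 carries a methyl group and Cl4 as well. In the product, C6 is bonded to N2, B8 is bonded to N2 and the two ring oxygens, and Cl4 stands apart as chloride. So C6-N2 forms, while C6-B8 and N2-Cl4 break.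

The forecaster reasoned that the anionic borate would have a weak boron-carbon bond primed to deliver its carbon. The forecaster judged the nitrogen-chlorine bond to be weak and the nitrogen to be a willing acceptor. The forecaster argued that a strong carbon-nitrogen bond and a strong boron-nitrogen bond should appear on the product side. From this large driving force the forecaster inferred a correspondingly lower barrier. The ring oxygens were thought to reduce the migratory push slightly. For the geometry, the carbon-boron bond was expected to be stretched moderately from its resting value. The nitrogen-chlorine bond was expected to be extended substantially, since chloride would be leaving from a weak bond. The forecaster concluded that the overall position of the transition state would be central.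

The height of the climb is the natural place to begin with the numbers. Unless the sentence names something else, read every energy as free energy (harmonic, 1 M) at ωB97M-V/def2-TZVP on geometries from B3LYP-D3(BJ)/ma-def2-SVP (with p functions on hydrogen) in a conductor-like polarizable continuum model of tetrahydrofuran and every barrier as measured from the minimum at the reactant end of the path; the geometries were optimised in that medium too. The calculation gives a 16.7 kcal/mol barrier at ωB97M-V/def2-TZVP//B3LYP-D3(BJ)/ma-def2-SVP (with p functions on hydrogen) in a conductor-like polarizable continuum model of tetrahydrofuran, in free energy (harmonic, 1 M), above the minimum at the reactant end of the path. The blind forecast of 14.0 kcal/mol for the barrier in free energy (harmonic, 1 M) above the minimum at the reactant end of the path at ωB97M-V/def2-TZVP//B3LYP-D3(BJ)/ma-def2-SVP (with p functions on hydrogen) in a conductor-like polarizable continuum model of tetrahydrofuran proved 2.7 kcal/mol too low. The overall balance of the step is a reaction energy of -72.0 kcal/mol at ωB97M-V/def2-TZVP//B3LYP-D3(BJ)/ma-def2-SVP (with p functions on hydrogen) in a conductor-like polarizable continuum model of tetrahydrofuran, in free energy (harmonic, 1 M), between the minima at the two ends of the path.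

The saddle point itself carries a single imaginary frequency of 336i cm-1. Of the stretching of the three forming and breaking bonds in the imaginary mode, N2-Cl4 makes up 55%. The path has a single stage.

Now the distances, bond by bond. The bond from boron to the isobutyl carbon starts as C6-B8 at 1.64 Å at the reactant end of the path, and the optimised saddle point has C6-B8 at 1.76 Å at the transition state. The forecast of 1.95 Å for C6-B8 proved 0.19 Å too long. The bond to the leaving atom starts as N2-Cl4 at 1.83 Å at the reactant end of the path, and the saddle point has N2-Cl4 at 2.36 Å at the transition state. The forecast of 2.30 Å for N2-Cl4 proved 0.06 Å too short, which counts as a hit. The bond that forms appears in the saddle point as C6-N2 at 2.34 Å, and the path ends with C6-N2 at 1.46 Å at the product end of the path.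

Electron bookkeeping comes next. By bond order is meant the Wiberg bond order in the IAO basis, by charge the IAO charge, at B3LYP-D3(BJ)/ma-def2-SVP (with p functions on hydrogen). The chlorine atom starts with a charge of -0.15 e on Cl4 at the reactant end of the path, and the saddle point has a charge of -0.62 e on Cl4 at the transition state. The carbon in transit starts with a charge of -0.38 e on C6 at the reactant end of the path, and the saddle point has a charge of -0.30 e on C6 at the transition state.

The bond orders complete the structure of the saddle point, which has C6-N2 with a bond order of 0.24, C6-B8 with a bond order of 0.62 and N2-Cl4 with a bond order of 0.40. Beside these stands B8-N2 with a bond order of 1.00. As for the sequence, along the path N2-Cl4 changes before C6-N2, and along the path N2-Cl4 changes before C6-B8. C6-N2 has made 23% of its change in bond order at the transition state. C6-B8 has made 29% of its change in bond order. N2-Cl4 has made 55% of its change in bond order. On average the three forming and breaking bonds stand at 36% of their change in bond order. The blind forecast that the transition state would be central does not hold: the transition state is early.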